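Student: A saddle point has one structure, so how can its barrier be quoted as several different numbers?

Tutor: Let us begin with the molecule and leave the numbers aside for a moment. Here is the step: `Br[C@@H:6]1[CH2:8][CH:7]=[N:3]1>>Br/[CH:6]=[N:3]\[CH:7]=[CH2:8]`. The reactant is drawn as a four-membered ring holding one nitrogen. Going round it, we meet N3, C6, C8 and C7. The bromine sits on C6, which also carries a hydrogen and stands next to N3. C8 is a methylene group between C6 and C7, and C7 is doubly bonded to N3. On the right, the ring is gone and an open chain remains, with the bromine still on C6. Comparing the two sides, C8-C6 breaks. C8-C7 rises to a double bond, N3-C6 rises to a double bond, and C7-N3 drops to a single bond. As drawn, from left to right, this step is a four-electron ring opening of a 1-azetine.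

Several questions are now open. How high is the saddle point above the reactant? What happens to that height when the level of theory changes on the same structures? What happens when a continuum surrounds the molecule? And where does the step end in energy?

For the height we need a convention, and here it is: the level is ωB97M-V/def2-TZVP//B3LYP-D3(BJ)/def2-SVP in the gas phase and the energies are given in electronic energy, unless something else is named; a barrier is counted from the reactant at its lowest located minimum. On that basis, the calculation finds a 44.8 kcal/mol barrier in electronic energy above the reactant at its lowest located minimum at ωB97M-V/def2-TZVP//B3LYP-D3(BJ)/def2-SVP in the gas phase.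

Now let us change the level alone, so that five levels describe one and the same set of structures. Keeping the structures of the saddle point and of the minima on both sides as B3LYP-D3(BJ)/def2-SVP gave them, the barrier in electronic energy above the reactant at its lowest located minimum in the gas phase is 41.0 kcal/mol at B3LYP-D3(BJ)/def2-SVP, 44.8 kcal/mol at M06-2X/def2-TZVP, 44.4 kcal/mol at PBE0-D3(BJ)/def2-SVP, 43.7 kcal/mol at PBE0-D3(BJ)/def2-TZVP and 44.8 kcal/mol at ωB97M-V/def2-TZVP. This is your first answer: each of those five numbers belongs to the same saddle point, and what differs between them is the level.

Each level can also be set against the one that produced the structures. For the first comparison, in electronic energy in the gas phase, the change from B3LYP-D3(BJ)/def2-SVP to M06-2X/def2-TZVP//B3LYP-D3(BJ)/def2-SVP raises the barrier, counted from the reactant at its lowest located minimum, by 3.8 kcal/mol. The second comparison is this one: in electronic energy in the gas phase, the change from B3LYP-D3(BJ)/def2-SVP to PBE0-D3(BJ)/def2-SVP//B3LYP-D3(BJ)/def2-SVP raises the barrier, counted from the reactant at its lowest located minimum, by 3.5 kcal/mol. The third comes next: in electronic energy in the gas phase, the change from B3LYP-D3(BJ)/def2-SVP to PBE0-D3(BJ)/def2-TZVP//B3LYP-D3(BJ)/def2-SVP raises the barrier, counted from the reactant at its lowest located minimum, by 2.8 kcal/mol.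

The medium comes last, and the calculation offers four cases of it. In the first case, going from the gas phase to a conductor-like polarizable continuum model of acetonitrile at B3LYP-D3(BJ)/def2-SVP, in electronic energy, raises the barrier, counted from the reactant at its lowest located minimum, by 1.4 kcal/mol. In the second, going from the gas phase to the SMD (solvation model based on density) continuum model of acetonitrile at B3LYP-D3(BJ)/def2-SVP, in electronic energy, raises the barrier, counted from the reactant at its lowest located minimum, by 2.6 kcal/mol. In the third, going from the gas phase to a conductor-like polarizable continuum model of toluene at B3LYP-D3(BJ)/def2-SVP, in electronic energy, moves the barrier, counted from the reactant at its lowest located minimum, by 0.7 kcal/mol, which counts as about the same. In the fourth, going from the gas phase to the SMD (solvation model based on density) continuum model of toluene at B3LYP-D3(BJ)/def2-SVP, in electronic energy, raises the barrier, counted from the reactant at its lowest located minimum, by 1.7 kcal/mol.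

That leaves the open chain on the right of the drawing. The path ends with a reaction energy in electronic energy between the minima at the two ends of the path at ωB97M-V/def2-TZVP//B3LYP-D3(BJ)/def2-SVP in the gas phase that comes to -4.7 kcal/mol. The same minima also show a reaction energy in electronic energy between the minima at the two ends of the path at B3LYP-D3(BJ)/def2-SVP in the gas phase that comes to -11.4 kcal/mol.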